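The reacting atoms and their groups can be read off the drawn reaction `[CH:5]#[N+:2][CH2-:4].C[C:7]#[C:1]c1cccc([N+](=O)[O-])c1>>C[C:7]1=[C:1](c2cccc([N+](=O)[O-])c2)[CH:5]=[N:2][CH2:4]1`. C5 carries a hydrogen and is triple-bonded to N2, and N2 is joined to the methylene end C4. As drawn, N2 has a formal positive charge and C4 a formal negative one. In the other partner, `C[C:7]#[C:1]c1cccc([N+](=O)[O-])c1`, C1 and C7 are joined by a triple bond; C1 bears the nitrophenyl ring and C7 bears a methyl group. The two bonds that form are C5-C1 and C4-C7. The product, `C[C:7]1=[C:1](c2cccc([N+](=O)[O-])c2)[CH:5]=[N:2][CH2:4]1`, contains a five-membered ring with one nitrogen in it. In that product C1 and C7 are joined by a double bond, and C5 is double-bonded to N2.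

In the second member, `C[C:5]#[N+:2][CH2-:4].C[C:7]#[C:1]c1cccc([N+](=O)[O-])c1>>C[C:5]1=[N:2][CH2:4][C:7](C)=[C:1]1c1cccc([N+](=O)[O-])c1`, a methyl group replaces the hydrogen on C5, and the alkyne partner stays as it is. The varied group sits directly on C5, an atom of the new bond C5-C1, and it is two bonds away from C4. Its product, `C[C:5]1=[N:2][CH2:4][C:7](C)=[C:1]1c1cccc([N+](=O)[O-])c1`, keeps that methyl group on C5.

The forecaster reasoned that a methyl group on C5 should push electron density into the ylide and raise its filled orbital, which should ease the addition. The forecaster judged this electronic help to be small. It reasoned that the methyl group would also be forced toward the nitrophenyl ring on C1. The forecaster expected the methyl group to resist the bending of the dipole at C5. It concluded that this penalty would outweigh the electronic gain. The hydrogen member was expected to have the lower barrier, and the forecaster guessed a figure for the gap as well.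

Barriers are counted from the separated molecules; unless something else is named they are given in electronic energy, in the gas phase, at ωB97M-V/def2-TZVP//B3LYP-D3(BJ)/def2-SVP. On the direction of the effect, the blind forecast that the hydrogen member would have the lower barrier does not hold: the barrier in electronic energy above the separated molecules at ωB97M-V/def2-TZVP//B3LYP-D3(BJ)/def2-SVP in the gas phase for the hydrogen member, 10.9 kcal/mol, is higher than that for the methyl member, 8.3 kcal/mol. The blind forecast of 2.0 kcal/mol for the gap by which the hydrogen member would lie below the other, both barriers taken in electronic energy above the separated molecules at ωB97M-V/def2-TZVP//B3LYP-D3(BJ)/def2-SVP in the gas phase, came out 4.6 kcal/mol too large. In the calculation, the barrier in electronic energy above the separated molecules at ωB97M-V/def2-TZVP//B3LYP-D3(BJ)/def2-SVP in the gas phase of the methyl member lies 2.6 kcal/mol below that of the hydrogen member. The barrier in electronic energy above the separated molecules at B3LYP-D3(BJ)/def2-SVP in the gas phase for the methyl member, 5.0 kcal/mol, is lower than that for the hydrogen member, 8.5 kcal/mol.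

The transition states come next, starting from the changed atom: C5-C1 is the bond that starts there, and C4-C7 then closes the other side of the ring. By bond order is meant the Wiberg bond order in the IAO basis, at B3LYP-D3(BJ)/def2-SVP. The two members are about the same in the C5-C1 distance, the share of its change in bond order that C5-C1 has made and the share of its change in bond order that C4-C7 has made, all at the transition state. Within the hydrogen member, C5-C1 at the transition state of the hydrogen member, 2.51 Å, is longer than C4-C7, 2.38 Å. Within the methyl member, C5-C1 at the transition state of the methyl member, 2.50 Å, is longer than C4-C7, 2.44 Å. The transition state is early in both members. At the far end of the path, the reaction energy in electronic energy between the separate, relaxed molecules of the two sides at ωB97M-V/def2-TZVP//B3LYP-D3(BJ)/def2-SVP in the gas phase for the hydrogen member, -93.5 kcal/mol, is higher than that for the methyl member, -95.1 kcal/mol. Back at the transition states, attention turns to the bond at the methylene end: C4-C7 at the transition state of the hydrogen member, 2.38 Å, is shorter than that bond at the transition state of the methyl member, 2.44 Å.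

How does the barrier go with the C4-C7 distance at the transition state?

In this pair the lower barrier in electronic energy above the separated molecules at ωB97M-V/def2-TZVP//B3LYP-D3(BJ)/def2-SVP in the gas phase goes with the longer C4-C7 distance at the transition state.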